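Look at what sits on the reacting atoms in `COC(=O)[CH:4]=[N+:3]=[N-:5].CC[C:6]#[C:8]C>>CC[C:6]1=[C:8](C)[C@@H:4](C(=O)OC)[N:3]=[N:5]1`. C4 carries a hydrogen and the ester group, and N3 and N5 continue from it, while C6 carries an ethyl group and C8 a methyl group. The step drawn here, read from left to right, is a 1,3-dipolar cycloaddition of a diazo compound to an alkyne.

What has to change? C4-C8 forms and N5-C6 forms, so a ring closes, and C4-N3 drops to a single bond while C6-C8 drops to a double bond. The new ring has five atoms: C4, C8, C6, N5 and N3.

How high should the climb be? The forecaster reasoned that the ester group on C4 would lower the frontier orbitals of the diazo molecule. It reasoned that the two alkyl groups would raise those of the alkyne. The forecaster judged that substitution at both C6 and C8 would make the climb a bit steeper. And what about the far side of the path? The forecaster assumed that two pi bonds giving way to two sigma bonds should release energy. It expected part of that gain to be lost, since a ring with a tetrahedral carbon would be less stabilised.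

One convention for all that comes next: energies are given in electronic energy at ωB97M-V/def2-TZVP//B3LYP-D3(BJ)/def2-SVP in the gas phase and a barrier is counted from the separated molecules, unless something else is named. For this step the calculation finds a barrier of 21.4 kcal/mol at ωB97M-V/def2-TZVP//B3LYP-D3(BJ)/def2-SVP in the gas phase, in electronic energy, above the separated molecules. The blind forecast of 23.0 kcal/mol for the barrier in electronic energy above the separated molecules at ωB97M-V/def2-TZVP//B3LYP-D3(BJ)/def2-SVP in the gas phase came out 1.6 kcal/mol too high, which counts as a hit.

But which barrier do you mean? Next on the ladder of energies comes a barrier of 22.4 kcal/mol at ωB97M-V/def2-TZVP//B3LYP-D3(BJ)/def2-SVP in the gas phase, in electronic energy with zero-point energy, above the separated molecules. One rung on you meet a barrier of 21.8 kcal/mol at ωB97M-V/def2-TZVP//B3LYP-D3(BJ)/def2-SVP in the gas phase, in enthalpy, above the separated molecules. Turn to free energy and you have a barrier of 35.7 kcal/mol at ωB97M-V/def2-TZVP//B3LYP-D3(BJ)/def2-SVP in the gas phase, in free energy (harmonic, 1 atm), above the separated molecules.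

The treatment of low modes after Grimme gives each vibration an entropy between that of a harmonic oscillator and that of a free rotor, closer to the rotor the softer the vibration, while zero-point energy and enthalpy stay harmonic. That treatment yields a barrier of 36.1 kcal/mol at ωB97M-V/def2-TZVP//B3LYP-D3(BJ)/def2-SVP in the gas phase, in free energy (low modes after Grimme, 1 atm), above the separated molecules. Now the standard state: here you find a barrier of 34.2 kcal/mol at ωB97M-V/def2-TZVP//B3LYP-D3(BJ)/def2-SVP in the gas phase, in free energy (low modes after Grimme, 1 M), above the separated molecules. The harmonic counterpart is a barrier of 33.8 kcal/mol at ωB97M-V/def2-TZVP//B3LYP-D3(BJ)/def2-SVP in the gas phase, in free energy (harmonic, 1 M), above the separated molecules.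

From where do you count? Take the other zero and you read a barrier of 27.1 kcal/mol at ωB97M-V/def2-TZVP//B3LYP-D3(BJ)/def2-SVP in the gas phase, in electronic energy, above the complex of the two partners. How far apart do the two zeros lie? Counted from the complex of the two partners the barrier in electronic energy at B3LYP-D3(BJ)/def2-SVP in the gas phase is 8.1 kcal/mol higher than counted from the separated molecules. Keep basis-set superposition in mind: with a double-zeta basis, partners that sit close use each other's basis functions, so the complex and the saddle point both come out a few kcal/mol too low relative to the separated molecules.

Where does the step lead? The step shows a reaction energy of -34.8 kcal/mol at B3LYP-D3(BJ)/def2-SVP in the gas phase, in electronic energy, between the minima at the two ends of the path. It has a reaction energy of -40.3 kcal/mol at ωB97M-V/def2-TZVP//B3LYP-D3(BJ)/def2-SVP in the gas phase, in electronic energy, between the minima at the two ends of the path. It also has a reaction energy of -48.5 kcal/mol at ωB97M-V/def2-TZVP//B3LYP-D3(BJ)/def2-SVP in the gas phase, in electronic energy, between the separate, relaxed molecules of the two sides. The blind forecast of -36.0 kcal/mol for the reaction energy in electronic energy between the separate, relaxed molecules of the two sides at ωB97M-V/def2-TZVP//B3LYP-D3(BJ)/def2-SVP in the gas phase came out 12.5 kcal/mol too high.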